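`C[C:9]#[N+:4][O-:2].c1coc([CH:1]=[O:5])n1`

How far along its path does the saddle point of this step lie, and where does that place the step among the others of its class?

The answer starts from what is drawn at the reacting atoms. C9 of the nitrile oxide `C[C:9]#[N+:4][O-:2]` bears a methyl group and is triply bonded to N4, which is in turn bonded to O2; N4 carries a formal positive charge and O2 a formal negative charge. C1 of the aldehyde `c1coc([CH:1]=[O:5])n1` bears one hydrogen and an oxazole ring, and it is doubly bonded to O5. The oxazole ring has five atoms, among them one ring oxygen and one ring nitrogen. Both of these sit next to the ring carbon that carries C1, so the aldehyde group stands on the carbon between the two. The product is `C[C:9]1=[N:4][O:2][C@@H:1](c2ncco2)[O:5]1`.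

The step drawn here, read from left to right, is a 1,3-dipolar cycloaddition of a nitrile oxide to a carbonyl group.

Two bonds form in this step. C9-O5 joins the carbon of the nitrile oxide to the oxygen of the carbonyl group, and O2-C1 joins the oxygen of the nitrile oxide to the carbon of the carbonyl group. No bond breaks as drawn. C9-N4 drops from a triple to a double bond, and O5-C1 drops to a single bond. N4-O2 is drawn as a single bond on both sides of the arrow. The formal charges on N4 and O2 are gone in the product. At the saddle point the reacting atoms form a ring of five atoms.

In the product, O5 links C9 and C1, and the chain through N4 and O2 links the same two carbons, so a ring closes. C9 keeps its methyl group and now has its double bond to N4. C1 keeps its hydrogen and the oxazole ring, and with O2 and O5 it carries four different groups; it is drawn with one defined configuration. The oxazole ring and the methyl group stay as drawn in the reactants.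

How far a bond has come means the share that it has made of its change in Wiberg bond order between the path's two ends; energies are electronic, at B3LYP-D3(BJ)/def2-SVP, in the gas phase, counted from the complex of the two partners. 16.0 kcal/mol is the barrier, -22.2 kcal/mol the reaction energy. The saddle point has C9-O5 at 1.93 Å (bond order 0.33) and O2-C1 at 2.14 Å (bond order 0.29). 31%: so far, on the mean, the two forming bonds have come at the saddle point; over 50 steps of the class, computed alike, the median is 30%, and the middle eight tenths run from 27% to 31%: this step lies at the upper edge of that span, within a point of its end. Cut in two at their median reaction energy, -28.4 kcal/mol, these steps part so: the more downhill half has its saddle points at a median of 29%, the other half at 31%: in this class the bonds have come less far at the saddle points of the more downhill steps; this step is of the less downhill half. Beside two other classes computed alike, from the most downhill on, each with its median reaction energy and the median of how far the bonds have come at its saddle points: 231 steps of the kind a diimide reduction of an alkene: -71.4 kcal/mol, 21%; this step's own class, 50 steps: -28.4 kcal/mol, 30%; 134 steps of the kind a Nazarov cyclisation: -5.8 kcal/mol, 40%. Eight of ten or more of the steps of this step's class keep within 3 points of its median; allow for as much on a next step of the class; less far the more downhill that next step is. This step's reaction energy is better taken from ωB97M-V/def2-TZVP, which on the same geometries gives -33.1 kcal/mol. At ωB97M-V/def2-TZVP the median reaction energy for this step's class would be about -38 kcal/mol in place of -28.4 kcal/mol.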